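The forecaster saw the drawn structures, the list of bonds that change, the level of theory and the medium; it saw no energy, no length and no bond order from the calculation. The reaction is `N[CH2:8][OH:5].[H]/N=C/[N:1]=[N:6]\[H]>>N[CH:8]=[O:5].[H]/N=C/[NH:1][NH2:6]`. Partner A is `N[CH2:8][OH:5]`, which bears H5, O5, H8 and C8, and partner B is `[H]/[N:6]=[N:1]\C=N\[H]`, which bears N1 and N6. As drawn, two hydrogen atoms leave one molecule and arrive on the other. C8-H8 breaks and O5-H5 breaks. H8-N1 forms and H5-N6 forms. What remains of the carbon fragment carries a carbon-oxygen double bond, and the nitrogen-nitrogen double bond of the other molecule is drawn single in the product. The reacting atoms C8, H8, N1, N6, H5 and O5 close a ring of six atoms at the transition state.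

The forecaster reasoned that the lone pair of the amino group on C8 should push electron density toward the carbon and make H8 hydridic. It reasoned that the carbon-hydrogen bond should therefore be easy to stretch, and that the same nitrogen should stabilise the developing carbonyl group. The forecaster mistook N1 for the natural acceptor of the hydridic hydrogen, although the imine group on N1 makes N6 the more electrophilic end of the nitrogen-nitrogen double bond; it expected N6 to be the more basic site and to take the hydroxyl proton. On that premise the forecaster judged the polarities to be well paired, and it expected the step to release energy. From this pairing it guessed a barrier below the one an unsubstituted alcohol would have. The forecaster pictured the hydride transfer as the motion that should define the saddle point. It expected C8-H8 to be stretched there while the new bond from H8 to N1 would still be somewhat longer than the breaking one. The forecaster thought that the proton transfer would trail the hydride transfer only slightly and that the geometry would lie midway along the hydride coordinate, so it expected a central transition state.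

The geometry of the saddle point comes next, beginning with the hydrogen that leaves carbon. The optimised structure has C8-H8 measuring 1.11 Å at the reactant end of the path and C8-H8 measuring 1.24 Å at the transition state. The forecast of 1.30 Å for C8-H8 is 0.06 Å longer than the calculated value and counts as a hit. At the receiving nitrogen the calculation finds H8-N1 measuring 1.50 Å, against H8-N1 measuring 1.01 Å at the product end of the path. For this contact, the blind forecast of 1.40 Å for H8-N1 at the transition state is 0.10 Å shorter than the calculated value and counts as a hit. The other hydrogen, H5, shows O5-H5 measuring 1.32 Å and H5-N6 measuring 1.16 Å.

How high does the saddle point lie? As a convention, energies are given in electronic energy at ωB97M-V/def2-TZVP//B3LYP-D3(BJ)/def2-SVP in the gas phase, unless something else is named, and a barrier is counted from the complex of the two partners. The climb comes out as a barrier of 37.5 kcal/mol in electronic energy above the complex of the two partners at ωB97M-V/def2-TZVP//B3LYP-D3(BJ)/def2-SVP in the gas phase. On the height of the saddle point: the blind forecast of 22.0 kcal/mol for the barrier in electronic energy above the complex of the two partners at ωB97M-V/def2-TZVP//B3LYP-D3(BJ)/def2-SVP in the gas phase lies 15.5 kcal/mol under the calculated value.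

The remaining question is how far the bonds have changed at the saddle point. For what follows, the bond orders are of Wiberg's kind, in the IAO basis and the charges are IAO charges, at B3LYP-D3(BJ)/def2-SVP. In the hydride pair, C8-H8 has covered 36% of the way to its product bond order at the transition state, and H8-N1 has covered 32% of the way to its product bond order. In the proton pair, O5-H5 has covered 62% of the way to its product bond order, and H5-N6 has covered 63% of the way to its product bond order. The guess that the proton transfer would slightly trail the hydride transfer does not hold: by these bond orders, the proton transfer leads. On average the four forming and breaking bonds stand at 48% of their change in bond order. As to its place along the path, the blind forecast that the transition state would be central holds: this is a central transition state.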